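At the reactant end of the path stands an allylic azide, drawn with its labels as `CC(=O)OC[C:5](COC(C)=O)=[CH:8][CH2:6][N:7]=[N+:4]=[N-:1]`. Its three nitrogens form a chain in the order N7, N4, N1: N7 is bound to the methylene carbon C6, and N1 is the free terminus. C6 is bonded to C8, which bears one hydrogen and carries a double bond to C5. C5 holds no hydrogen; its two remaining bonds go to two identical arms, each a methylene group bearing an acetate ester. The six atoms N1, N4, N7, C6, C8 and C5 thus make up one continuous chain, and N1 and C5 stand at its two ends.

The structure drawn at the other end of the path is `CC(=O)OC[C:5](COC(C)=O)([CH:8]=[CH2:6])[N:1]=[N+:4]=[N-:7]`. There the azide chain sits on C5, which now bears the two arms, C8 and N1, and the carbons C8 and C6 form a vinyl group with C6 as its methylene end. Reading the two drawings against each other, N1-C5 forms and N7-C6 breaks, while C6-C8 rises to a double bond and C8-C5 drops to a single bond. N7, bound to carbon in the reactant, is the free terminus in the product; N1 has taken the opposite place. The two arms on C5 are the same on both sides of the arrow. The step drawn here, read from left to right, is a [3,3]-sigmatropic shift of an allylic azide (Winstein rearrangement).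

In what follows, read every energy as electronic energy at B3LYP-D3(BJ)/def2-SVP in the gas phase unless the sentence names something else, and every barrier as measured from the minimum at the reactant end of the path. By bond order is meant the Wiberg bond order in the IAO basis. The pairs of atoms to watch along the path are N1 with C5 and N7 with C6. 26% into the stretch of the path in which the bonds change, the electronic energy at B3LYP-D3(BJ)/def2-SVP in the gas phase stands at 18.6 kcal/mol above the minimum at the reactant end of the path; N1-C5 is 2.35 Å long (bond order 0.14), N7-C6 is 1.80 Å long (0.65). Where does the transition state lie? The transition state comes at 51% of the stretch of the path in which the bonds change. And is that transition state early or late? Early or late is judged here by the bond orders: on average the two forming and breaking bonds have come 52% of their way at the transition state (early under 40%, late over 60%), which makes it central; the place on the way, in per cent of the stretch, is a second measure. How high does the path climb? The calculation gives a barrier of 24.0 kcal/mol in electronic energy above the minimum at the reactant end of the path at B3LYP-D3(BJ)/def2-SVP in the gas phase. Beside it stands a barrier of 26.3 kcal/mol in electronic energy above the minimum at the reactant end of the path at ωB97M-V/def2-TZVP//B3LYP-D3(BJ)/def2-SVP in the gas phase. The path runs in one stage. Once more the bonds to read are N1-C5 and N7-C6. 97% into the stretch of the path in which the bonds change, the electronic energy at B3LYP-D3(BJ)/def2-SVP in the gas phase stands at 11.7 kcal/mol above the minimum at the reactant end of the path; N1-C5 is 1.57 Å long (bond order 0.83), N7-C6 is 2.67 Å long (0.04). At 97% of that stretch the path is not yet at its end: the energy there lies 7.1 kcal/mol above the minimum at the product end of the path. The step has a 4.6 kcal/mol reaction energy in electronic energy between the minima at the two ends of the path at B3LYP-D3(BJ)/def2-SVP in the gas phase.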